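`CC[C@:8]1(CC#N)[CH2:9][C:3](=O)[O:4]1>>CC[C:8](CC#N)=[O:4].O=[C:3]=[CH2:9]`

`CC[C@@:8]1(c2ccccc2OC)[CH2:9][C:3](=O)[O:4]1>>CC[C:8](c1ccccc1OC)=[O:4].O=[C:3]=[CH2:9]`

One class holds both reactions shown: taken from left to right as drawn, either one is a [2+2] cycloreversion of a beta-lactone to a ketene and a carbonyl compound.

The cyanomethyl member and the 2-methoxyphenyl member share one frame. On the left-hand side of each stands a single molecule with a four-membered lactone ring, and on the right-hand side stand two molecules, a ketone and ketene. In both members the ring consists of C8, C9, C3 and O4: C3 is the carbonyl carbon of the lactone, O4 the ring oxygen joining C3 to C8, and C9 the ring methylene between C8 and C3. C8 carries an ethyl group in both.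

Two bonds of the ring are gone on the right-hand side: C9-C8 breaks and O4-C3 breaks. Of the other two ring bonds, C9-C3 rises to a double bond and C8-O4 rises to a double bond. C9 and C3, with the carbonyl oxygen of C3, make up the ketene, the same molecule in both members. C8 and O4 become the carbonyl group of the ketone.

The group that changes is the one on C8. In the cyanomethyl member it is a methylene carrying a cyano group; in the 2-methoxyphenyl member it is a benzene ring bound to C8 through one ring carbon, with a methoxy group on the neighbouring ring carbon. On the left-hand side this group sits directly on C8, an atom whose bonds change. On the right-hand side it sits on that same atom, the carbonyl carbon of the ketone, and the ketene holds no part of it.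

A reaction energy is, for both members, the difference between the separate, relaxed molecules of the two sides, left-hand side subtracted from right-hand side; neither the kind of energy nor the medium changes: each number is an electronic reaction energy in the gas phase; reactants and products keep the structures optimised at B3LYP-D3(BJ)/def2-SVP, at whichever level their energy is computed; lower means more negative or less positive, and a lower member is named only where the two differ by more than 1.0 kcal/mol.

At B3LYP/def2-SVP the cyanomethyl member shows a reaction energy of 23.4 kcal/mol, the 2-methoxyphenyl member one of 21.9 kcal/mol, so that the 2-methoxyphenyl member lies 1.5 kcal/mol lower.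

Taken at B3LYP-D3(BJ)/def2-SVP, the reaction energy is 28.8 kcal/mol in the cyanomethyl member's case and 28.5 kcal/mol in the 2-methoxyphenyl member's; neither is named as the lower, since 0.3 kcal/mol is too close to call.

The difference, the 2-methoxyphenyl member's reaction energy less the cyanomethyl member's, is itself a reaction energy: that of a formal exchange, the 2-methoxyphenyl member's reaction run forwards and the cyanomethyl member's run backwards.

The cyanomethyl member's reaction energy shifts by +5.4 kcal/mol between B3LYP/def2-SVP and B3LYP-D3(BJ)/def2-SVP; the 2-methoxyphenyl member's shifts by +6.6 kcal/mol; the difference was -1.5 kcal/mol and becomes -0.3 kcal/mol: a change of 1.2 kcal/mol.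

For this class the count runs over 170 pairs, which draw on 138 reactions: a reaction energy shifts by 5.2 kcal/mol in the median, a difference by 0.4 kcal/mol (sizes only); eight in ten differences change by 0.7 kcal/mol at most; 134 pairs can be ranked at B3LYP/def2-SVP, and at B3LYP-D3(BJ)/def2-SVP the ranking is unchanged in 130, reversed in none and lost, as too close, in 4; that count includes this pair.

In the case of one more pair from this class, take the difference at B3LYP-D3(BJ)/def2-SVP to be its value at B3LYP/def2-SVP: within 0.7 kcal/mol of that value eight times out of ten; of the 134 ranked pairs the ranking survives in 130; single reaction energies are shifted at least twice as much, 5.2 kcal/mol against 0.4 kcal/mol in the median; what is measured is the change of level, not the error of either level.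

Carried over unchanged, this pair's difference would be off by 1.2 kcal/mol, outside the 0.7 kcal/mol allowed; the ranking that can be given at B3LYP/def2-SVP, with the 2-methoxyphenyl member lower, is too close to call at B3LYP-D3(BJ)/def2-SVP.

How often such an estimate holds was counted on some computed cases of the class; for further cases it may hold less often.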